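`C[C@H:1]1[C:4](=O)[O:9][C@@H:6]1N`

The bonds to be broken and remade are C6-C1, C4-O9, C1-C4 and C6-O9 in `C[C@H:1]1[C:4](=O)[O:9][C@@H:6]1N>>N[CH:6]=[O:9].C[CH:1]=[C:4]=O`. Sorted by what happens to the bonds, this step stands with steps that start from one molecule, from two public data sets, recomputed alike, in which likewise a carbon-carbon bond breaks, a carbon-oxygen bond breaks, a carbon-carbon single bond becomes a double bond and a carbon-oxygen single bond becomes a double bond. The class takes in which changing bonds share an atom and leaves out all else in a structure; in size the members go up to 9 non-hydrogen atoms. The reactant `C[C@H:1]1[C:4](=O)[O:9][C@@H:6]1N` is a four-membered lactone whose ring runs from C1 through C4, O9 and C6 back to C1. C4 is the carbonyl carbon of the ester group and carries its exocyclic oxygen, and O9 is the ring oxygen of that group. C1 carries a methyl group and one hydrogen, C6 carries an amino group and one hydrogen, and both are stereocentres as drawn. The ring opens at two opposite bonds: C6-C1 breaks and C4-O9 breaks, and two molecules result. C1-C4 rises to a double bond, and C6-O9 rises to a double bond. At the saddle point the reacting atoms form a ring of four atoms. The products are formamide `N[CH:6]=[O:9]`, where C6 now bears a carbonyl oxygen in O9 beside its amino group and hydrogen, and methylketene `C[CH:1]=[C:4]=O`, where C4 now stands doubly bonded on both sides and C1 is a stereocentre no longer. Counted from the minimum at the reactant end of the path: electronic energies, gas phase, geometries from B3LYP-D3(BJ)/def2-SVP throughout. From M06-2X/def2-TZVP to ωB97M-V/def2-TZVP this step's barrier goes from 42.6 kcal/mol to 44.3 kcal/mol: by +1.7 kcal/mol. Its class, 99 steps computed alike, has a median of -0.9 kcal/mol for that change, with eight of ten from -1.5 kcal/mol to +0.7 kcal/mol: this step lies over the upper end of that span. Here the allowance outweighs the class's median move, -0.9 kcal/mol; the barrier at ωB97M-V/def2-TZVP of a next step computed alike is estimated by its barrier at M06-2X/def2-TZVP with the class's median added, give or take 1.6 kcal/mol: it held in eight of ten or more of these steps. With nothing added this step's barrier at M06-2X/def2-TZVP lies 1.7 kcal/mol from the one at ωB97M-V/def2-TZVP; the class's median brings it to 41.7 kcal/mol, which is 2.6 kcal/mol off: outside the allowance; here the barrier at M06-2X/def2-TZVP taken as it is lies nearer than the sum. This step belongs to the 99 steps counted.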